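What sits on the reacting atoms of `CCC/[C:2](C)=[S+:1]/[O-:8].c1coc([C:3]#[CH:5])c1>>CCC[C@@:2]1(C)[S:1][O:8][CH:5]=[C:3]1c1ccco1`? C2 carries a propyl group and a methyl group beside S1, and S1 carries O8. C3 bears the furan ring, while C5 is the alkyne end with its one hydrogen. As drawn, from left to right, this step is a 1,3-dipolar cycloaddition of a sulfine (a thiocarbonyl oxide) to an alkyne. Which bonds must change? C2-C3 and O8-C5 are the new bonds, C2-S1 drops to a single bond, and C3-C5 drops to a double bond. The product holds a five-membered ring of C2, S1, O8, C5 and C3.

What could be argued from the drawing alone? The forecaster reasoned that C5 would accept the oxygen as the open end of the alkyne. The forecaster reasoned that the substituted C2 would have to reach a carbon bearing a ring, and that this would push the barrier up. It expected the alkyne to react with some reluctance, because its linear geometry would have to bend. For the overall energy, the forecaster reasoned that a weak carbon-sulfur pi bond and an alkyne pi bond would be traded for two single bonds. It expected the charge separation of the dipole to be relieved. It also expected the weak sulfur-oxygen single bond to hold the energy release in check.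

What does the step cost, and in which currency? The level is ωB97M-V/def2-TZVP//B3LYP-D3(BJ)/def2-SVP in the gas phase and the energies are given in electronic energy, unless something else is named; a barrier is counted from the separated molecules. On that footing the calculation finds a barrier of 23.6 kcal/mol in electronic energy above the separated molecules at ωB97M-V/def2-TZVP//B3LYP-D3(BJ)/def2-SVP in the gas phase. The blind forecast of 19.0 kcal/mol for the barrier in electronic energy above the separated molecules at ωB97M-V/def2-TZVP//B3LYP-D3(BJ)/def2-SVP in the gas phase lies 4.6 kcal/mol under the calculated value.

Is that the barrier, or one of several? Zero-point energy is the vibrational energy that a molecule keeps even at absolute zero. Including it, the saddle point stands at a barrier of 24.4 kcal/mol in electronic energy with zero-point energy above the separated molecules at ωB97M-V/def2-TZVP//B3LYP-D3(BJ)/def2-SVP in the gas phase. The enthalpy version is a barrier of 23.9 kcal/mol in enthalpy above the separated molecules at ωB97M-V/def2-TZVP//B3LYP-D3(BJ)/def2-SVP in the gas phase. Free energy then enters with a barrier of 37.5 kcal/mol in free energy (harmonic, 1 atm) above the separated molecules at ωB97M-V/def2-TZVP//B3LYP-D3(BJ)/def2-SVP in the gas phase. The low modes after Grimme give a barrier of 38.4 kcal/mol in free energy (low modes after Grimme, 1 atm) above the separated molecules at ωB97M-V/def2-TZVP//B3LYP-D3(BJ)/def2-SVP in the gas phase. Changing the standard state brings a barrier of 35.6 kcal/mol in free energy (harmonic, 1 M) above the separated molecules at ωB97M-V/def2-TZVP//B3LYP-D3(BJ)/def2-SVP in the gas phase and a barrier of 36.5 kcal/mol in free energy (low modes after Grimme, 1 M) above the separated molecules at ωB97M-V/def2-TZVP//B3LYP-D3(BJ)/def2-SVP in the gas phase.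

How far does the answer depend on the method, with the structures held fixed? Keeping the structures of the saddle point and of the minima on both sides as B3LYP-D3(BJ)/def2-SVP gave them, the barrier in electronic energy above the separated molecules in the gas phase is 12.9 kcal/mol at B3LYP-D3(BJ)/def2-SVP, 23.0 kcal/mol at B3LYP/6-31G(d), 17.6 kcal/mol at ωB97X-D/def2-SVP, 26.9 kcal/mol at ωB97X-D/def2-TZVP and 23.6 kcal/mol at ωB97M-V/def2-TZVP. What separates each method from the one that made the geometries? To begin with, set against B3LYP-D3(BJ)/def2-SVP, B3LYP/6-31G(d)//B3LYP-D3(BJ)/def2-SVP raises the barrier, counted from the separated molecules, by 10.2 kcal/mol, both in electronic energy in the gas phase. Next, set against B3LYP-D3(BJ)/def2-SVP, ωB97X-D/def2-SVP//B3LYP-D3(BJ)/def2-SVP raises the barrier, counted from the separated molecules, by 4.8 kcal/mol, both in electronic energy in the gas phase. Finally, set against B3LYP-D3(BJ)/def2-SVP, ωB97X-D/def2-TZVP//B3LYP-D3(BJ)/def2-SVP raises the barrier, counted from the separated molecules, by 14.1 kcal/mol, both in electronic energy in the gas phase.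

Where does the step lead? The path ends with a -52.0 kcal/mol reaction energy in electronic energy between the minima at the two ends of the path at B3LYP-D3(BJ)/def2-SVP in the gas phase. The same two minima also carry a -43.1 kcal/mol reaction energy in electronic energy between the minima at the two ends of the path at ωB97M-V/def2-TZVP//B3LYP-D3(BJ)/def2-SVP in the gas phase. The separated molecules have a -49.7 kcal/mol reaction energy in electronic energy between the separate, relaxed molecules of the two sides at ωB97M-V/def2-TZVP//B3LYP-D3(BJ)/def2-SVP in the gas phase. For the step as a whole, the blind forecast of -38.0 kcal/mol for the reaction energy in electronic energy between the separate, relaxed molecules of the two sides at ωB97M-V/def2-TZVP//B3LYP-D3(BJ)/def2-SVP in the gas phase lies 11.7 kcal/mol over the calculated value.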